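`[H]/N=[C:8](/N)[N:5](C)[N:1]=[CH2:2]`

Two bonds carry this step: C8-N1 forms and N5-C8 breaks. Read from the drawn structures, the amidine carbon C8, which bears an imine nitrogen and an amino group, leaves the methyl-bearing nitrogen N5 and lands on the neighbouring nitrogen N1, the one that holds the methylene end C2. The whole change is `[H]/N=[C:8](/N)[N:5](C)[N:1]=[CH2:2]>>[H]/N=[C:8](/N)[N+:1](=[CH2:2])[N-:5]C`. The starting material `[H]/N=[C:8](/N)[N:5](C)[N:1]=[CH2:2]` is drawn without formal charges. The product `[H]/N=[C:8](/N)[N+:1](=[CH2:2])[N-:5]C` is drawn with a positive charge on N1 and a negative charge on N5, and N1 and N5 stay bonded to each other throughout. N5 keeps its methyl group, and C2 stays doubly bonded to N1 as drawn.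

For someone planning chemistry around such a shift, the number of interest is the height of the barrier, and a barrier always belongs to some level of theory. A word on conventions is needed at this point: the level is B3LYP-D3(BJ)/def2-SVP in the gas phase and the energies are given in electronic energy, unless something else is named; a barrier is counted from the minimum at the reactant end of the path. The saddle point and the minima on both sides were optimised at B3LYP-D3(BJ)/def2-SVP, and the other two levels are single points on those structures.

What happens to the barrier when the level is changed? How high is it at each level, and what does the charge-separated product cost?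

The shifts come before the heights. For the M06-2X level, in electronic energy in the gas phase, the change from B3LYP-D3(BJ)/def2-SVP to M06-2X/def2-TZVP//B3LYP-D3(BJ)/def2-SVP moves the barrier, counted from the minimum at the reactant end of the path, by 0.1 kcal/mol, which counts as about the same. For the ωB97M-V level, in electronic energy in the gas phase, the change from B3LYP-D3(BJ)/def2-SVP to ωB97M-V/def2-TZVP//B3LYP-D3(BJ)/def2-SVP moves the barrier, counted from the minimum at the reactant end of the path, by 0.4 kcal/mol, which counts as about the same.

Now the heights themselves, in the same order of levels: keeping the structures of the saddle point and of the minima on both sides as B3LYP-D3(BJ)/def2-SVP gave them, the barrier in electronic energy above the minimum at the reactant end of the path in the gas phase is 71.5 kcal/mol at B3LYP-D3(BJ)/def2-SVP, 71.5 kcal/mol at M06-2X/def2-TZVP and 71.1 kcal/mol at ωB97M-V/def2-TZVP.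

The cost of the product is a separate matter. At the geometry's own level the calculation gives a 28.6 kcal/mol reaction energy in electronic energy between the minima at the two ends of the path at B3LYP-D3(BJ)/def2-SVP in the gas phase. The next level returns a 29.9 kcal/mol reaction energy in electronic energy between the minima at the two ends of the path at M06-2X/def2-TZVP//B3LYP-D3(BJ)/def2-SVP in the gas phase. The third comes out with a 30.2 kcal/mol reaction energy in electronic energy between the minima at the two ends of the path at ωB97M-V/def2-TZVP//B3LYP-D3(BJ)/def2-SVP in the gas phase.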